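Exam question: for `n1c(S[C@H]([C:4](=O)[O-:9])CC)c2c(csc2nc1)-c1ccc(cc1)C.[CH3:2][Br:5]>>c1cc(C)ccc1-c1csc2c1c(S[C@H]([C:4]([O:9][CH3:2])=O)CC)ncn2.[Br-:5]`, how high does the barrier lie, and how long are O9-C2 and C2-Br5 at the transition state?

Seeing only the structures, the forecaster pictured O9 attacking C2 in one step while bromide left from the opposite side. The forecaster reasoned that C2 carried only hydrogens and would leave the approach open. It judged that the thioether group would sit well away from C2. The forecaster argued that the bare carboxylate would be a strong nucleophile. The step should release a great deal of energy, since a carbon-oxygen bond of a neutral ester would form and bromide would be a stable, weakly basic leaving group. That should mean an early transition state. The forecaster reasoned that sharing the charge over two oxygens would make the carboxylate less aggressive than a localised alkoxide. It thought that the nearby sulfur and the polarisable ring system would soften it further. The forecaster assumed that weak contacts between the methyl hydrogens and the carboxylate would be partly given up at the transition state. From these points the forecaster inferred a definite value for the barrier. It concluded that an early transition state would leave C2-Br5 stretched only somewhat beyond its normal length. O9-C2 should stay much longer than the bond in a finished ester.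

In kind, the step is an SN2 attack on an alkyl halide by a carboxylate.

The energies and geometries were computed with OrbMol v2 (a neural network potential).

Throughout, the measure is gas-phase electronic energy, from the two partners' complex, unless said otherwise. Likewise, GFN2-xTB yielded both the charges and the Wiberg bond orders.

How high is the step? The calculation yields a barrier that comes to 13.3 kcal/mol. The blind forecast of 11.0 kcal/mol for the barrier lay 2.3 kcal/mol too low. The path began from one initial conformer.

Now the bond to the leaving bromide. The structures carry C2-Br5 measuring 1.97 Å at the path's start and C2-Br5 measuring 2.39 Å at the saddle. The forecast of 2.28 Å for C2-Br5 was 0.11 Å too short. Its bond order stands beside that length: C2-Br5 with a bond order of 0.58.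

That leaves O9, which is bonded to C4 in both the substrate and the product and to C2 in the product alone. The optimised structure has C4-O9 with a bond order of 1.39 at the saddle and O9-C2 with a bond order of 0.31. The ester group carries O9-C2 measuring 1.44 Å in the path's last minimum, and the forming bond appears as O9-C2 measuring 2.01 Å in the transition state. The guess of 2.05 Å for O9-C2 ended up 0.04 Å too long. The potential was fitted to ωB97M-V with def2-TZVPD.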